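`O=c1o[cH:1][cH:5][cH:7][cH:2]1.COB(OC)/[CH:6]=[CH:4]/C>>COB(OC)[C@@H:6]1[C@H:2]2C(=O)O[C@H:1]([CH:5]=[CH:7]2)[C@H:4]1C`

`O=c1o[cH:1][cH:5][cH:7][cH:2]1.C/[CH:6]=[CH:4]/C>>C[C@@H:6]1[C@H:2]2C(=O)O[C@H:1]([CH:5]=[CH:7]2)[C@H:4]1C`

Taken from left to right as drawn, the one reaction is a Diels-Alder reaction of a 2-pyrone with an alkene and so is the other.

Same in both the dimethoxyboryl member and the methyl member: the left-hand side has the pyrone, a six-membered ring made of the carbonyl carbon, the ring oxygen and C1, C5, C7 and C2, in that order round the ring, with C1 on the oxygen and C2 on the carbonyl carbon. Beside it stands an open-chain alkene with the double bond C6-C4, and C4 carries a methyl group in each member. The right-hand side is one molecule, a bicycle: a six-membered carbon ring bridged by the carbonyl carbon and the ring oxygen. Two bonds form, C2-C6 and C1-C4. C6-C4 drops to a single bond. Drawing the pyrone with alternating bonds, C2-C7 and C5-C1 each drop to a single bond, and C7-C5 rises to a double bond. No pair of bonded atoms comes apart. The one changed group sits on C6: a dimethoxyboryl group, joined through boron, in the dimethoxyboryl member, and a methyl group in the methyl member. On the left-hand side C6 is an alkene carbon carrying that group directly. On the right-hand side the group is still on C6, now a ring carbon bonded to C2 and C4, so it stands on an atom whose bonds change and next to two others.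

Both reaction energies are defined alike: the difference between the separate, relaxed molecules of the two sides, with the left-hand side subtracted; the level B3LYP-D3(BJ)/def2-SVP and the gas phase are common to the four reaction energies; the same structures, optimised at B3LYP-D3(BJ)/def2-SVP, are used for both kinds of energy, and the harmonic frequencies come from that level; a difference of 1.0 kcal/mol or less is too close to call; above that, the lower reaction energy is the more negative or less positive one; zero-point correction means adding, for each molecule, the energy that its harmonic vibrations keep at absolute zero. The dimethoxyboryl member's reaction energy in electronic energy amounts to -22.8 kcal/mol, the methyl member's to -25.1 kcal/mol; the difference comes to 2.3 kcal/mol, and the lower value belongs to the methyl member. The reaction energies in the zero-point-corrected energy are -18.2 kcal/mol (the dimethoxyboryl member) and -20.0 kcal/mol (the methyl member); the two differ by 1.8 kcal/mol, with the methyl member the lower. The methyl member's reaction energy less the dimethoxyboryl member's equals the energy of an exchange on paper, in which the methyl member's reaction runs forwards and the dimethoxyboryl member's backwards. From electronic energy to the zero-point-corrected energy, +4.6 kcal/mol is the shift of the dimethoxyboryl member's reaction energy and +5.1 kcal/mol that of the methyl member's; with its sign, the difference is -2.3 kcal/mol before and -1.8 kcal/mol after the change, 0.5 kcal/mol apart. The count for this class covers 178 pairs built from 125 reactions: a pair's difference changes by a median of 0.1 kcal/mol, against 4.7 kcal/mol for a reaction energy alone, both as sizes; in eight pairs out of ten the change is 0.3 kcal/mol or less; 124 pairs can be ranked in electronic energy, and in the zero-point-corrected energy the ranking is unchanged in 115, reversed in none and lost, as too close, in 9; this pair was itself counted. On a further pair from this class, the difference in electronic energy serves as the estimate in the zero-point-corrected energy, to within 0.3 kcal/mol eight times out of ten; in 115 of the 124 ranked pairs the lower member stays the same; single reaction energies are shifted at least twice as much, 4.7 kcal/mol against 0.1 kcal/mol in the median; agreement between the two settings is counted; the accuracy of the harmonic treatment is a separate matter. The rule, applied to this pair, misses by 0.5 kcal/mol, outside the 0.3 kcal/mol allowed; in electronic energy as in the zero-point-corrected energy, the lower reaction energy belongs to the methyl member.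

How often such an estimate holds was counted on some computed cases of the class; for further cases it may hold less often.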